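`C[C@@:6]1(C(F)F)[CH:3]=[CH:1][O:4]1>>C/[C:6](C(F)F)=[CH:3]/[CH:1]=[O:4]`

`C[C@:6]1(c2ccc(Br)cc2)[CH:3]=[CH:1][O:4]1>>C/[C:6](c1ccc(Br)cc1)=[CH:3]/[CH:1]=[O:4]`

The two reactions shown share their class: either one, taken from left to right as drawn, is a four-electron ring opening of a 2H-oxete.

Both reactions share one skeleton: in the difluoromethyl member and in the 4-bromophenyl member alike, the left-hand side is a four-membered ring of C1, C3, C6 and O4, in which O4 joins C1 to C6, a double bond links C1 and C3, and C6 carries a methyl group. On the right-hand side of each reaction stands an open-chain unsaturated aldehyde, with C1 as the carbonyl carbon, O4 as its oxygen, and C3 as the link between C1 and C6. The same changes apply to both members. The O4-C6 bond breaks, and the ring with it. O4-C1 rises to a double bond, C3-C6 rises to a double bond, and C1-C3 drops to a single bond. The one group that is changed is the second substituent on C6: a difluoromethyl group in the difluoromethyl member, a 4-bromophenyl group in the 4-bromophenyl member. It sits directly on C6, an atom whose bonds change, on each side: on the left-hand side at the ring carbon bonded to O4, on the right-hand side at the alkene carbon double-bonded to C3.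

Structures are not part of the comparison: reactants and products are those of B3LYP-D3(BJ)/def2-SVP, and so are the harmonic frequencies; lower means more negative or less positive, and a lower member is named only where the two differ by more than 1.0 kcal/mol; the reaction energies compared come from the single level B3LYP-D3(BJ)/def2-SVP, for the gas phase; a reaction energy is, for both members, the difference between the reactant and the product, each at its lowest located minimum, left-hand side subtracted from right-hand side; in the zero-point-corrected energy each molecule's electronic energy is raised by the zero-point energy of its harmonic vibrations. For the reaction energy in electronic energy the calculation returns -24.9 kcal/mol for the difluoromethyl member and -28.4 kcal/mol for the 4-bromophenyl member, so that the 4-bromophenyl member lies 3.5 kcal/mol lower. In the zero-point-corrected energy the reaction energy of the difluoromethyl member is -25.3 kcal/mol and that of the 4-bromophenyl member -28.7 kcal/mol: the 4-bromophenyl member is lower in reaction energy by 3.4 kcal/mol. On paper, the 4-bromophenyl member's reaction forwards and the difluoromethyl member's backwards add up to an exchange, whose energy is the 4-bromophenyl member's reaction energy less the difluoromethyl member's. On going from electronic energy to the zero-point-corrected energy the reaction energy of the difluoromethyl member shifts by -0.4 kcal/mol, the one of the 4-bromophenyl member by -0.3 kcal/mol; the difference reads -3.5 kcal/mol in electronic energy and -3.4 kcal/mol in the zero-point-corrected energy and so changes by 0.1 kcal/mol. The count for this class covers 368 pairs built from 264 reactions: a pair's difference changes by a median of 0.1 kcal/mol, against 0.5 kcal/mol for a reaction energy alone, both as sizes; in eight pairs out of ten the change is 0.3 kcal/mol or less; ranking is possible in electronic energy for 303 pairs: in the zero-point-corrected energy the ranking comes out the same in 298, opposite in none, too close to call in 5; this pair is part of that count. Looking ahead to the next pair of this class, the difference in electronic energy serves as the estimate in the zero-point-corrected energy, to within 0.3 kcal/mol eight times out of ten; the ranking is kept in 298 of 303 ranked pairs; one reaction energy alone shifts by 0.5 kcal/mol in the median, at least double the 0.1 kcal/mol of a difference; what is measured is the change of the kind of energy, not the error of the harmonic treatment. Carried over unchanged, this pair's difference would be off by 0.1 kcal/mol, within the 0.3 kcal/mol allowed; the ranking is the same both times: the 4-bromophenyl member lies lower in electronic energy and in the zero-point-corrected energy.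

How often such an estimate holds was counted on some computed cases of the class; for further cases it may hold less often.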